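Which way round does `C=[N+]([O-])C(C)(C)C` add across the triple bond of `CC#CSC`, and how high is the barrier for each orientation?

Start with the structures as drawn. In `CC(C)(C)[N+:8](=[CH2:6])[O-:4]` the methylene carbon C6, which carries only hydrogens, is double-bonded to N8. N8 bears a tert-butyl group and a formal positive charge, and O4 on N8 bears a formal negative charge. In `CS[C:9]#[C:3]C` the triple bond joins C9, which bears the methylthio group, to C3, which bears a methyl group.

Two pairings of the ends are open, and each closes a five-membered ring. One is the methylthio-bearing carbon at carbon path, `CC(C)(C)[N+:8](=[CH2:6])[O-:4].CS[C:9]#[C:3]C>>CS[C:9]1=[C:3](C)[O:4][N:8](C(C)(C)C)[CH2:6]1`. Here C6-C9 and O4-C3 form. The other is the methylthio-bearing carbon at oxygen path, `CC(C)(C)[N+:8](=[CH2:6])[O-:4].CS[C:9]#[C:3]C>>CS[C:9]1=[C:3](C)[CH2:6][N:8](C(C)(C)C)[O:4]1`. Here C6-C3 and O4-C9 form. On both paths C6-N8 drops to a single bond. In both drawn products O4 stays bonded to N8, the tert-butyl group stays on N8, and C9 and C3 are joined by a double bond.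

The forecaster reasoned that the sulfur lone pair would push electron density onto C3 and that C9 would be the end for a nucleophile to approach. It judged that O4 would be the donor end of the nitrone and that C6 would be its acceptor end. The forecaster argued that matching these ends would pair C6 with C3 and O4 with C9. It reasoned that a methylthio group approaching C6 would meet the tert-butyl group on N8. The forecaster expected that the methylthio-bearing carbon at oxygen path would have the lower barrier, and it guessed a size for the gap.

What follows is electronic energy at ωB97M-V/def2-TZVP on geometries from B3LYP-D3(BJ)/def2-SVP in the gas phase, with each barrier counted from the separated molecules, wherever nothing else is named. The blind forecast that the methylthio-bearing carbon at oxygen path would have the lower barrier does not hold: the barrier in electronic energy above the separated molecules at ωB97M-V/def2-TZVP//B3LYP-D3(BJ)/def2-SVP in the gas phase on the methylthio-bearing carbon at oxygen path, 14.0 kcal/mol, is higher than that on the methylthio-bearing carbon at carbon path, 10.4 kcal/mol. As to the size of the gap, the blind forecast of 2.5 kcal/mol for the gap by which the methylthio-bearing carbon at oxygen path would lie below the other, both barriers taken in electronic energy above the separated molecules at ωB97M-V/def2-TZVP//B3LYP-D3(BJ)/def2-SVP in the gas phase, came out 6.1 kcal/mol too large.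

The methylthio-bearing carbon at carbon path is favoured over the methylthio-bearing carbon at oxygen path, of the paths computed. With both barriers side by side, the barrier in electronic energy above the separated molecules at ωB97M-V/def2-TZVP//B3LYP-D3(BJ)/def2-SVP in the gas phase of the methylthio-bearing carbon at carbon path lies 3.6 kcal/mol below that of the methylthio-bearing carbon at oxygen path.

The next question is what the two transition states look like. On each path the reacting atoms form a ring of five atoms at the transition state, with C6, N8 and O4 from the nitrone and C9 and C3 from the alkyne. By bond order is meant the Wiberg bond order in the IAO basis, by charge the IAO charge, at B3LYP-D3(BJ)/def2-SVP. As for the place of each saddle point on its path, the transition state is early in both paths. The two paths are about the same in the mean share of their change in bond order that the two forming bonds have made, the charge on C6 and the charge on O4, all at the transition state.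

What remains to compare is the balance between the two forming bonds and the charge on the alkyne carbons. For that balance, the synchronicity at the transition state of the methylthio-bearing carbon at carbon path, 0.93, is larger than that at the transition state of the methylthio-bearing carbon at oxygen path, 0.81. C6-C9 and O4-C3 are about equally far along at the transition state of the methylthio-bearing carbon at carbon path. The alkyne carbons show a charge of -0.28 e on C9 at the transition state of the methylthio-bearing carbon at carbon path and a charge of 0.00 e on C3. Turning to the other path, the same two atoms show a charge of -0.20 e on C9 at the transition state of the methylthio-bearing carbon at oxygen path and a charge of -0.10 e on C3.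

Beyond the transition states lie the products, which differ in where the methylthio group sits on the ring. For these two product sides, the reaction energy in electronic energy between the separate, relaxed molecules of the two sides at ωB97M-V/def2-TZVP//B3LYP-D3(BJ)/def2-SVP in the gas phase on the methylthio-bearing carbon at oxygen path, -48.6 kcal/mol, is higher than that on the methylthio-bearing carbon at carbon path, -51.7 kcal/mol. For one further pair of barriers on the same two transition states, the barrier in electronic energy above the separated molecules at B3LYP-D3(BJ)/def2-SVP in the gas phase on the methylthio-bearing carbon at carbon path, 5.8 kcal/mol, is lower than that on the methylthio-bearing carbon at oxygen path, 8.1 kcal/mol.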